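`C=[C:1](C(C)N)[CH2:3][NH2:4]`

The bonds to be made and broken run between the named atoms C1, C3, N4 and H3 of `C=[C:1](C(C)N)[CH2:3][NH2:4]>>[NH2+:4]=[CH-:3].C=[CH:1]C(C)N`. The steps classed with this one are steps that start from one molecule, taken from two public data sets and computed anew; they share one pattern of bonds with it: a carbon-hydrogen bond forms, a carbon-carbon bond breaks, a carbon-hydrogen bond breaks and a carbon-nitrogen single bond becomes a double bond. Of a structure only the changing bonds, and which of them have an atom in common, decide on membership; 10 non-hydrogen atoms is the largest member's size.

What is the starting molecule? It is an open-chain diamine with no ring. C1 is a doubly bonded carbon: it carries a methylene end, C3 and a neighbouring carbon that bears a methyl group, an amino group and a hydrogen. C3 bears H3, a second hydrogen and the nitrogen N4, and N4 is the nitrogen of an amino group.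

Which bonds change? C1-H3 forms. C3-H3 breaks, and C3-C1 breaks as well. C3-N4 rises to a double bond.

Which atoms make up the ring of the saddle point? At the saddle point C1, C3 and H3 form a three-membered ring, and N4 lies outside it.

What comes out? Two molecules stand on the product side. In the small one, C3 bears one hydrogen and a formal negative charge, and N4, doubly bonded to it, bears two hydrogens and a formal positive charge. The other is an open-chain alkene with one amino group, in which C1 bears the former H3 where C3 stood.

Geometries from B3LYP-D3(BJ)/def2-SVP; on them electronic energies in the gas phase, barriers from the minimum at the reactant end of the path. -0.7 kcal/mol: by so much this step's barrier moves from M06-2X/def2-TZVP, 82.6 kcal/mol, to ωB97M-V/def2-TZVP, 81.9 kcal/mol. Its class, 94 steps computed alike, has a median of -0.3 kcal/mol for that change, with eight of ten from -1.1 kcal/mol to +1.1 kcal/mol: this step lies inside that span. The class's median move is small, -0.3 kcal/mol, so it is the allowance that counts; what carries over to a next step computed alike is the barrier at M06-2X/def2-TZVP plus the class's median, with an allowance of 1.4 kcal/mol, as an estimate of the barrier at ωB97M-V/def2-TZVP: in the class itself that held for eight of ten or more of the steps. Taken as it is, this step's barrier at M06-2X/def2-TZVP misses the one at ωB97M-V/def2-TZVP by 0.7 kcal/mol; the class's median added gives a sum of 82.3 kcal/mol, 0.4 kcal/mol away: within the allowance. The 94 steps counted include this step.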